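The groups next to the reacting atoms can be read straight from the drawing: `c1ccc([N-:2][N+:4]#[CH:9])cc1.C[C@H](C(F)(F)F)[CH:1]=[O:3]>>C[C@H](C(F)(F)F)[C@@H:1]1[N:2](c2ccccc2)[N:4]=[CH:9][O:3]1`. In the first molecule a phenyl ring sits on N2, which carries the formal negative charge. N2 is bonded to N4, which carries the formal positive charge, and N4 is joined by a triple bond to C9. C9 has one hydrogen as its only substituent. In the second molecule C1 holds a double bond to O3 and one hydrogen, and its third neighbour is a stereocentre bearing a methyl group, a trifluoromethyl group and a hydrogen. The trifluoromethyl group therefore stands one atom away from C1.

The step drawn here, read from left to right, is a 1,3-dipolar cycloaddition of a nitrile imine to a carbonyl group.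

Two bonds form, C9-O3 and N2-C1. O3-C1 drops to a single bond. The product as drawn holds a five-membered ring. Going round it one meets C1, N2, N4, C9 and O3, and the ring's one double bond lies between N4 and C9. In the product O3 is joined to C9 and C1, while N2 is joined to C1, N4 and the phenyl ring. C1 is drawn there as a new stereocentre.

Two conventions apply to everything that comes next. Unless something else is named, an energy here is an electronic energy at B3LYP-D3(BJ)/def2-SVP in the gas phase and a barrier is counted from the complex of the two partners. The charges are IAO charges and the bond orders are of Wiberg's kind, in the IAO basis. Along the path the bonds change in one stage.

Where does the transition state lie along the path? 46% of the stretch of the path in which the bonds change lies before the transition state.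

How far have the bond changes come at that transition state? Judged by how far the bond changes have come at the transition state, 28% on average (under 40% early, over 60% late), the transition state is early; the per cent of the stretch says where it lies on the way, which is another measure.

How high is the climb from the complex? The calculation gives a barrier that comes to 12.2 kcal/mol in electronic energy above the complex of the two partners at B3LYP-D3(BJ)/def2-SVP in the gas phase. Beside it stands a barrier that comes to 12.3 kcal/mol in electronic energy above the complex of the two partners at ωB97M-V/def2-TZVP//B3LYP-D3(BJ)/def2-SVP in the gas phase.

Now take the distances C9-O3 and N2-C1 along the path: the point at 49% of the stretch of the path in which the bonds change has an electronic energy at B3LYP-D3(BJ)/def2-SVP in the gas phase of 12.1 kcal/mol above the complex of the two partners, with 2.03 Å for C9-O3 (bond order 0.30), 2.12 Å for N2-C1 (0.35).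

The same two bonds, between the atoms C9 and O3 and the atoms N2 and C1, are the ones to read again on the product side of the transition state: the point at 96% of that stretch has an energy of -28.3 kcal/mol, with 1.39 Å for C9-O3 (bond order 1.00), 1.65 Å for N2-C1 (0.88).

The path goes on beyond the point at 96% of that stretch: the energy there is still 14.4 kcal/mol above the minimum at the product end of the path. The step has a reaction energy that comes to -42.7 kcal/mol in electronic energy between the minima at the two ends of the path at B3LYP-D3(BJ)/def2-SVP in the gas phase.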